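Which groups sit on or next to the reacting atoms of `FC(F)(F)[C:3]([CH:2]=[C:9]=[O:4])=[O:5].FC(F)(F)[C:8]#[CH:6]>>FC(F)(F)[c:3]1[cH:2][c:9](=[O:4])[cH:6][c:8](C(F)(F)F)[o:5]1`? One trifluoromethyl group sits on C3 and another on C8. C2 and C6 each carry a hydrogen, and C9 bears O4. The step drawn here, read from left to right, is a [4+2] cycloaddition of an alpha-oxoketene with an alkyne to a 4H-pyran-4-one.

What is each molecule? In `[O:4]=[C:9]=[CH:2][C:3](=[O:5])C(F)(F)F`, C3 is a carbonyl carbon holding O5 and its trifluoromethyl group. C3 is joined by a single bond to C2, C2 by a double bond to C9, and C9 by a double bond to O4. This gives a chain of four atoms, O5, C3, C2 and C9, with O5 and C9 at its ends. In `[CH:6]#[C:8]C(F)(F)F`, C8 and C6 share a triple bond, and the alkyne has its hydrogen on C6.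

Which bonds are new? Two bonds form, and each joins one end of the chain to one alkyne carbon. O5-C8 forms between the carbonyl oxygen and the alkyne carbon that bears the trifluoromethyl group. C9-C6 forms between the ketene carbon and the alkyne carbon that bears the hydrogen. No bond breaks as drawn.

Which of the old bonds change? O5-C3 drops to a single bond, and so does C2-C9. C3-C2 rises to a double bond. C8-C6, a triple bond in the alkyne, drops to a double bond.

What is new in the product? `[O:4]=[c:9]1[cH:2][c:3](C(F)(F)F)[o:5][c:8](C(F)(F)F)[cH:6]1` holds a six-membered ring with O5 as its ring oxygen. The two carbons bonded to O5 each bear a trifluoromethyl group, and C9 is now a ring carbon carrying O4 as its carbonyl oxygen.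

Geometries from B3LYP-D3(BJ)/def2-SVP; on them electronic energies in the gas phase, barriers from the separated molecules. This step's barrier reads 23.8 kcal/mol at M06-2X/def2-TZVP and 22.8 kcal/mol at ωB97M-V/def2-TZVP, a move by -1.0 kcal/mol. Among the 127 steps of its class computed alike the median move is -1.0 kcal/mol; between -1.6 kcal/mol and -0.3 kcal/mol lie eight of ten: this step lies inside that span. For a next step of this class computed alike: add the class's median to the barrier at M06-2X/def2-TZVP and allow for 0.7 kcal/mol: in eight of ten or more of these steps the sum lay that near the barrier at ωB97M-V/def2-TZVP. For this step the sum is 22.8 kcal/mol and the barrier at ωB97M-V/def2-TZVP 22.8 kcal/mol: 0.0 kcal/mol apart, within the allowance; taken as it is, the barrier at M06-2X/def2-TZVP misses that at ωB97M-V/def2-TZVP by 1.0 kcal/mol; this step is itself among the 127 steps counted.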